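Which groups sit at the reacting atoms of `CS(=O)(=O)[N:6]=[N+:8]=[N-:9].CC/[CH:5]=[CH:4]\C>>CC[C@H:5]1[N:6](S(C)(=O)=O)[N:8]=[N:9][C@H:4]1C`? N6 carries the methylsulfonyl group, and N9 is the bare end of the azide. C5 bears an ethyl group and C4 a methyl group, and the two stand cis across their double bond.

As drawn, from left to right, this step is a 1,3-dipolar cycloaddition of an azide to an alkene.

N6-C5 and N9-C4 are the two new bonds, and they close a ring of five atoms with N8 in it. C5-C4 drops to a single bond, and so does N6-N8.

What should these groups do to the barrier? The forecaster reasoned that the sulfonyl group should pull electron density out of the azide and make it a better acceptor toward an alkyl alkene. It expected the alkyl group on each alkene carbon to leave the internal double bond a little less reactive than a terminal one. It expected some further cost from the sulfonyl group settling next to C5. The forecaster judged the barrier from the balance of these effects.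

And what should the step release? The forecaster reasoned that trading a pi bond of the alkene and one of the azide for two new sigma bonds should release energy. It thought the new ring, the lost stabilisation of the free azide and the eclipsing alkyl groups would give part of that back.

How high is the saddle point? Here the level is ωB97M-V/def2-TZVP//B3LYP-D3(BJ)/def2-SVP in the gas phase, energies are told in electronic energy and a barrier is measured from the separated molecules, save where something else is named. The calculation finds an 18.2 kcal/mol barrier at ωB97M-V/def2-TZVP//B3LYP-D3(BJ)/def2-SVP in the gas phase, in electronic energy, above the separated molecules. The blind forecast of 20.0 kcal/mol for the barrier in electronic energy above the separated molecules at ωB97M-V/def2-TZVP//B3LYP-D3(BJ)/def2-SVP in the gas phase lies 1.8 kcal/mol over the calculated value and counts as a hit.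

What happens to that number as the kind of energy changes? Zero-point energy brings a 19.2 kcal/mol barrier at ωB97M-V/def2-TZVP//B3LYP-D3(BJ)/def2-SVP in the gas phase, in electronic energy with zero-point energy, above the separated molecules. Enthalpy comes next, with an 18.7 kcal/mol barrier at ωB97M-V/def2-TZVP//B3LYP-D3(BJ)/def2-SVP in the gas phase, in enthalpy, above the separated molecules. Going from electronic energy to enthalpy at B3LYP-D3(BJ)/def2-SVP in the gas phase moves the barrier, counted from the separated molecules, by 0.5 kcal/mol: the two values count as about the same.

What does free energy make of the same saddle point? The harmonic treatment yields a 32.1 kcal/mol barrier at ωB97M-V/def2-TZVP//B3LYP-D3(BJ)/def2-SVP in the gas phase, in free energy (harmonic, 1 atm), above the separated molecules. Going from electronic energy to free energy (harmonic, 1 atm) at B3LYP-D3(BJ)/def2-SVP in the gas phase raises the barrier, counted from the separated molecules, by 13.9 kcal/mol. The low modes after Grimme bring a 32.8 kcal/mol barrier at ωB97M-V/def2-TZVP//B3LYP-D3(BJ)/def2-SVP in the gas phase, in free energy (low modes after Grimme, 1 atm), above the separated molecules.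

Which standard state applies? A standard state fixes the reference concentration of each dissolved molecule for which a free energy is quoted. For the molar standard state, the harmonic treatment yields a 30.2 kcal/mol barrier at ωB97M-V/def2-TZVP//B3LYP-D3(BJ)/def2-SVP in the gas phase, in free energy (harmonic, 1 M), above the separated molecules. The low modes after Grimme then bring a 30.9 kcal/mol barrier at ωB97M-V/def2-TZVP//B3LYP-D3(BJ)/def2-SVP in the gas phase, in free energy (low modes after Grimme, 1 M), above the separated molecules.

Where does the step lead? The path ends with a reaction energy of -26.5 kcal/mol at ωB97M-V/def2-TZVP//B3LYP-D3(BJ)/def2-SVP in the gas phase, in electronic energy, between the minima at the two ends of the path. The calculation also has a reaction energy of -20.8 kcal/mol at B3LYP-D3(BJ)/def2-SVP in the gas phase, in electronic energy, between the minima at the two ends of the path. The separated molecules show a reaction energy of -30.8 kcal/mol at ωB97M-V/def2-TZVP//B3LYP-D3(BJ)/def2-SVP in the gas phase, in electronic energy, between the separate, relaxed molecules of the two sides. The blind forecast of -24.0 kcal/mol for the reaction energy in electronic energy between the separate, relaxed molecules of the two sides at ωB97M-V/def2-TZVP//B3LYP-D3(BJ)/def2-SVP in the gas phase lies 6.8 kcal/mol over the calculated value.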